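The bonds to be made and broken can be read off the drawn reaction: `C[C:6]([CH:5]=[CH2:1])([O:3][c:7]1[cH:8]c(cc2cc(c(c(c21)O)/N=N/c1c2ccccc2ccc1)S(=O)(=O)O)S(O)(=O)=O)C>>C[C:6](C)=[CH:5][CH2:1][C@@H:8]1[C:7](c2c(O)c(/N=N/c3c4ccccc4ccc3)c(cc2C=C1S(=O)(=O)O)S(=O)(O)=O)=[O:3]`. C1-C8 forms and C6-O3 breaks. The drawing shows the Claisen rearrangement of an allyl aryl ether.

Now look at what sits on those atoms. C6 carries two methyl groups and C5, and it is tied to the ring through O3. C1 is the methylene end of the chain. C8 is a ring carbon with one hydrogen, and its neighbour in the ring carries a sulfonic acid group. Other bonds have to change too. C1-C5 becomes a single bond and C5-C6 becomes double. O3-C7 rises to a double bond and C7-C8 becomes a single bond. In the product C8 bears its hydrogen, the new chain and two ring neighbours, and C7 is a carbonyl carbon.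

How long is the breaking bond in the reactant, and how long are both bonds at the transition state? The calculation yields C6-O3 of length 1.48 Å at the path's reactant end. The two bonds measure 2.30 Å for C1-C8 and 2.20 Å for C6-O3 in the transition state. The new bond appears as C1-C8 at 1.57 Å at the end of the path.

How far has each bond changed at the saddle point? Here GFN2-xTB yielded the Wiberg bond orders. The bonds being made and broken appear as C1-C8 with a bond order of 0.26 in the transition structure and C6-O3 with a bond order of 0.21. On the ring side the structure has C7-C8 with a bond order of 1.26 and O3-C7 with a bond order of 1.41. Along the chain it has C5-C6 with a bond order of 1.38 and C1-C5 with a bond order of 1.54.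

What does the step cost, and where does it finish? The coordinates and energies rest on OrbMol v2 (a neural network potential). Barriers start from the starting minimum, in gas-phase electronic energy, unless said otherwise. The computation shows a barrier that comes to 22.9 kcal/mol. The computed step has a reaction energy of -5.9 kcal/mol between the minima at either end. The path was followed from a single starting conformer. The potential stands in for ωB97M-V with def2-TZVPD. One shift fitted to DFT on steps of this kind lowered the energy of the saddle point by three tenths of a kcal/mol.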